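Let us put the step on the board: `CC(C)(O[C@:2](Oc1ccccc1)([O-:5])[NH2+:9][C@H](CC1CCCCC1)C[C@H]1O[C@@H](n2c3c(c(N)ncn3)nc2)[C@H](O)[C@@H]1O)C.c1[c:7]([nH:8]ccc1)=[O:3]>>O1[C@H](C[C@@H](CC2CCCCC2)[NH:9][C@:2]([OH:5])(Oc2ccccc2)OC(C)(C)C)[C@@H](O)[C@@H](O)[C@@H]1n1c2c(c(ncn2)N)nc1.[c:7]1(cccc[n:8]1)[OH:3]`. The forecaster pictured the pyridone as a shuttle with two working ends. What happens here is a proton relay by way of 2-pyridone that turns a zwitterionic tetrahedral adduct into the neutral form. We read the drawing slowly before anything else. In the substrate on the left, C2 carries a tert-butoxy oxygen, a phenoxy oxygen, O5 with its negative charge and N9 with its positive charge. The pyridone brings N8, which bears H8, and O3, which is drawn double to C7. On the right, O5-H8 and H9-O3 have formed, N9-H9 and N8-H8 have broken, and both products are neutral.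

What would somebody make of this with no calculation at hand? The forecaster argued that charges this close would be poorly supported in the gas phase. It reasoned that O5 would be extremely basic. It reasoned that N9 would be unusually acidic because of the three oxygens on its carbon. The forecaster concluded that neutralising both charges should release a great deal of energy. It judged that the cost of tautomerising the pyridone would be paid easily from that energy. The saddle point should therefore lie close to the reactants, with O5 pulling on H8 and O3 pulling on H9 in a shallow well. The forecaster expected the barrier to reflect that shallow well.

Both protons should move in one concerted but uneven motion. The forecaster reasoned that the bare alkoxide pulling on H8 would be the strongest driving force, so N8-H8 should be clearly stretched at the saddle point. H8 should be further transferred than H9. The forecaster argued that O3 would become strongly basic only as N8 loses its proton, so H9-O3 should remain long at the saddle point. It also judged the ammonium proton acidic and the ring tight, so H9-O3 should be much shorter than an ordinary weak contact between such atoms.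

Now we let the calculation speak. The neural network potential OrbMol v2 supplied the energies and coordinates. The scale is gas-phase electronic energy, from the minimum at the start of the path; at the reactant end the molecules form a single complex. Across the whole step we find a reaction energy of -2.0 kcal/mol, between the path's two minima, the products staying together as one complex. At this level, and between these complexes, the step releases less energy than the forecaster expected. The climb comes out as a barrier of 5.2 kcal/mol. The blind guess of 2.5 kcal/mol for the barrier lies 2.7 kcal/mol under the calculated value. The start is one located arrangement of the partners, in one conformer, which need not be the lowest.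

We turn to the proton of the pyridone, H8. The reactants show N8-H8 at 1.05 Å at the path's reactant end. The saddle point shows an N8-H8 length of 1.37 Å at the saddle point. The guess of 1.22 Å for N8-H8 is 0.15 Å shorter than the calculated value. The new partner of H8 is O5. The saddle point has O5-H8 measuring 1.13 Å at the saddle point, and the product has O5-H8 of length 0.99 Å at the product end.

To say how far these bonds have changed, we need a scale. GFN2-xTB provided the bond orders, of Wiberg's kind. Around H8 we read a bond order of 0.34 for N8-H8 in the transition structure and a bond order of 0.52 for O5-H8. Around H9 we read a bond order of 0.69 for N9-H9 and a bond order of 0.20 for H9-O3. The heavy atoms join the picture with a bond order of 1.12 for C2-O5 and a bond order of 1.38 for O3-C7.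

Back to lengths, now for the proton on N9. The reactants show N9-H9 of length 1.05 Å at the start of the path. The saddle point shows N9-H9 measuring 1.11 Å at the transition state. N9-H9 at the saddle point, 1.11 Å, is shorter than N8-H8, 1.37 Å. One bond remains on our board, the one between H9 and O3. The product shows H9-O3 at 1.00 Å at the end of the path. The saddle point shows H9-O3 of length 1.48 Å in the transition structure. The guess of 1.42 Å for H9-O3 is 0.06 Å shorter than the calculated value. The potential approximates ωB97M-V in def2-TZVPD. A shift fitted to DFT on steps of this kind lowered the energy of the saddle point by three tenths of a kcal/mol. Electronic energies hold no zero-point energy, and a hydrogen moves in this step.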